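`C[C:8](C)=[S+:1][O-:6].C[Si](C)(C)[C:7]#[CH:4]`

Notes on this step, for my own use. The ring in which the bonds change has five atoms: C8, S1 and O6 from the one partner, C7 and C4 from the other. The reaction as drawn: `C[C:8](C)=[S+:1][O-:6].C[Si](C)(C)[C:7]#[CH:4]>>C[Si](C)(C)[C:7]1=[CH:4][O:6][S:1][C:8]1(C)C`. The step drawn here, read from left to right, is a 1,3-dipolar cycloaddition of a sulfine (a thiocarbonyl oxide) to an alkyne.

Taking the sides one at a time. The left partner, `C[C:8](C)=[S+:1][O-:6]`, has C8 carrying two methyl groups and joined by a double bond to S1. S1 bears the formal positive charge, and O6, bound to S1, bears the formal negative charge. The other partner, `[CH:4]#[C:7][Si](C)(C)C`, has a triple bond between C7 and C4: C7 carries the trimethylsilyl group, C4 carries a hydrogen.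

Now across to the right side, `C[C:8]1(C)[S:1][O:6][CH:4]=[C:7]1[Si](C)(C)C`. Two bonds form: C8-C7 and O6-C4. Each joins an end of one partner to an end of the other, with the silyl-bearing C7 meeting C8, the carbon with the two methyl groups. C8-S1 drops to a single bond. C7 and C4 are joined by a double bond in the new ring, the silyl group sits on C7 and the hydrogen on C4. The formal charges are gone from the drawing. S1-O6 is drawn single on both sides. Going round the ring: C7, C4, O6, S1, C8, back to C7.

On to the path. What follows is electronic energy at B3LYP-D3(BJ)/def2-SVP in the gas phase wherever nothing else is named, with each barrier counted from the complex of the two partners. By bond order is meant the Wiberg bond order in the IAO basis.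

Watch the pairs C8 and C7, O6 and C4. 25% into the stretch of the path in which the bonds change, the electronic energy at B3LYP-D3(BJ)/def2-SVP in the gas phase stands at 18.7 kcal/mol above the complex of the two partners; C8-C7 is 2.51 Å long (bond order 0.16), O6-C4 is 2.18 Å long (0.20).

Where does the transition state lie? The transition state comes at 39% of the stretch of the path in which the bonds change.

How high is it? In the calculation the climb comes out as a 21.0 kcal/mol barrier in electronic energy above the complex of the two partners at B3LYP-D3(BJ)/def2-SVP in the gas phase; beside it stands a 28.6 kcal/mol barrier in electronic energy above the complex of the two partners at ωB97M-V/def2-TZVP//B3LYP-D3(BJ)/def2-SVP in the gas phase.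

How far have the bond changes come at that point? Judged by how far the bond changes have come at the transition state, 31% on average (under 40% early, over 60% late), the transition state is early; the per cent of the stretch says where it lies on the way, which is another measure. The path runs in one stage.

Back to the same two bonds, C8-C7 and O6-C4. 76% into the stretch of the path in which the bonds change, the electronic energy at B3LYP-D3(BJ)/def2-SVP in the gas phase stands at 6.1 kcal/mol below the complex of the two partners; C8-C7 is 1.99 Å long (bond order 0.78), O6-C4 is 1.55 Å long (0.90).

At 76% of that stretch the path is not yet at its end: the energy there lies 40.8 kcal/mol above the minimum at the product end of the path. The calculation gives a reaction energy in electronic energy between the minima at the two ends of the path at B3LYP-D3(BJ)/def2-SVP in the gas phase that comes to -46.9 kcal/mol. Oxidised sulfur needs a larger basis than def2-SVP. This step's reaction energy is better taken from ωB97M-V/def2-TZVP, which on the same geometries gives -37.2 kcal/mol.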